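Study notes, for my own later use. Bonds to account for in `FC(F)(F)O[C:9]1=[CH:3]CCC[C@@H:2]1[N:7]=[N+:5]=[N-:1]>>FC(F)(F)O[C:9]1=[CH:2]CCC[C@H:3]1[N:1]=[N+:5]=[N-:7]`: N1-C3 forms and N7-C2 breaks. The drawing also shifts the ring double bond: C9-C3 drops to a single bond and C2-C9 rises to a double bond.

Read the left side with care. The ring has six members. C9 carries the oxygen of the trifluoromethoxy group and is bonded to both C2 and C3. C2 is a stereocentre on the left, with the azide attached through N7; N5 is the central nitrogen of the chain and N1 is its terminal nitrogen. C3 is the alkene carbon there and bears one hydrogen. On the right the chain is attached through N1 at C3, N7 is now the terminal nitrogen, and C2 is the alkene carbon. So the atoms to watch are the three nitrogens and C2, C9 and C3.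

The step drawn here, read from left to right, is a [3,3]-sigmatropic shift of an allylic azide (Winstein rearrangement). The two sides of this step are mirror images of one molecule, which a drawing without stereo marks does not show: the step is degenerate.

Conventions for these notes come next. For everything below, energies are given in electronic energy at B3LYP-D3(BJ)/def2-SVP in the gas phase, unless something else is named, and a barrier is counted from the minimum at the reactant end of the path. Also for everything below, the bond orders are of Wiberg's kind, in the IAO basis.

Now along the path, looking at N1-C3 and N7-C2: at 24% of the stretch of the path in which the bonds change the electronic energy at B3LYP-D3(BJ)/def2-SVP in the gas phase is 19.0 kcal/mol above the minimum at the reactant end of the path, with N1-C3 at 2.43 Å (bond order 0.12), N7-C2 at 1.81 Å (0.64). Along the path the bonds change in one stage.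

Do N7-C2 and N1-C3 change together or one after the other? Along the path N7-C2 changes before N1-C3. At what point of the stretch is each of them half changed? N7-C2 is half changed at 38% of the stretch of the path in which the bonds change, and N1-C3 is half changed at 62% of that stretch.

Where does the transition state lie? The transition state lies at 50% of that stretch. How high is it? The climb comes out as a 24.9 kcal/mol barrier in electronic energy above the minimum at the reactant end of the path at B3LYP-D3(BJ)/def2-SVP in the gas phase. Beside that stands a 27.1 kcal/mol barrier in electronic energy above the minimum at the reactant end of the path at ωB97M-V/def2-TZVP//B3LYP-D3(BJ)/def2-SVP in the gas phase. What do N1-C3 and N7-C2 look like there? At 50% of the stretch of the path in which the bonds change the electronic energy at B3LYP-D3(BJ)/def2-SVP in the gas phase is 24.9 kcal/mol above the minimum at the reactant end of the path, with N1-C3 at 2.15 Å (bond order 0.33), N7-C2 at 2.15 Å (0.33).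

Then N1-C3 and N7-C2 once more: at 100% of that stretch the energy is 8.8 kcal/mol, with N1-C3 at 1.54 Å (bond order 0.86), N7-C2 at 2.72 Å (0.03).

The point at 100% of that stretch is not the path's end: its energy stands 8.8 kcal/mol above the minimum at the product end of the path. The calculation gives a reaction energy in electronic energy between the minima at the two ends of the path at B3LYP-D3(BJ)/def2-SVP in the gas phase that comes to 0.0 kcal/mol.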